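The forecaster reasoned from the charges on seeing `C(O[C@]([C@@H]1[C@@]([C@H]([C@@](C(=O)O)(O)C)C1)(C)CC/C=C(/C(O)=O)C)([NH2+:1]CCC)[O-:3])C(F)(F)F.c1c[nH:8][c:9](=[O:7])cc1>>O=C(O)[C@@](C)(O)[C@H]1[C@](C)(CC/C=C(\C)C(=O)O)[C@@H]([C@](OCC(F)(F)F)([OH:3])[NH:1]CCC)C1.[OH:7][c:9]1[n:8]cccc1`.

The change drawn is a proton relay via 2-pyridone that turns a zwitterionic tetrahedral adduct into the neutral one.

In the substrate, N1 carries H1 and a positive charge, O3 carries a negative charge, and both atoms are bonded to one carbon. That carbon also bears the trifluoroethoxy group. In the pyridone, N8 carries H8 and O7 is bonded to C9. Across the step O3-H8 and H1-O7 form, while N1-H1 and N8-H8 break.

What barrier should such a step have? The forecaster reasoned that charge separation across a single carbon would be very costly in the gas phase. It reasoned that the alkoxide at O3 would be a very strong base there and would pull hard on H8. The forecaster expected the ammonium at N1 to act as a strong acid toward O7. That oxygen should gain basicity as N8 loses its proton. The forecaster concluded that the two proton motions would help each other. It judged that the climb would ask for little reorganisation, and it guessed its figure for the barrier from that.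

What should the transition state look like? The forecaster pictured N8-H8 clearly stretched there. It thought that H1 would sit mostly with N1 while coming close to O7.

How high is the barrier in the calculation?

Both energies and geometries were taken from the neural network potential OrbMol v2.

The zero is the path's first minimum, with gas-phase electronic energy; in that minimum the molecules lie together as a single complex.

For the step as a whole the computation gives a -2.3 kcal/mol reaction energy from the first minimum to the last, the products lying together as one complex. Read forward, this step has a barrier that comes to 4.0 kcal/mol. The blind forecast of 2.5 kcal/mol for the barrier ended up 1.5 kcal/mol too low. Just one starting arrangement and conformer of the partners was followed.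

How much bond does each changing pair of atoms have at the transition state? GFN2-xTB gave the bond orders, of Wiberg's kind. Around H8 the saddle point has N8-H8 with a bond order of 0.36 in the transition structure and O3-H8 with a bond order of 0.51. Around H1 it has N1-H1 with a bond order of 0.66 and H1-O7 with a bond order of 0.22. In the pyridone ring the computed structure gives O7-C9 with a bond order of 1.38.

And the lengths around H8? On the oxygen side the optimised structures have an O3-H8 length of 0.99 Å at the path's end and an O3-H8 distance of 1.15 Å in the transition structure. On the ring nitrogen side the same proton shows N8-H8 at 1.05 Å at the path's reactant end and an N8-H8 distance of 1.35 Å at the saddle. The forecast of 1.30 Å for N8-H8 ended up 0.05 Å too short.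

What remains is H1. Its bond to N1 shows N1-H1 measuring 1.05 Å at the start of the path and an N1-H1 distance of 1.12 Å in the transition state. Its partner O7 shows H1-O7 of length 1.00 Å in the path's last minimum and an H1-O7 distance of 1.44 Å at the saddle. The guess of 1.40 Å for H1-O7 turned out 0.04 Å too short. The potential was trained to match ωB97M-V/def2-TZVPD. To agree with DFT on like steps, the energy of the saddle point was lowered by three tenths of a kcal/mol. The electronic energies hold no zero-point energy, while a hydrogen moves in this step.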